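The bonds to be made and broken stand in the atom labels of `FC(F)(F)[C:1]([CH:6]=[C:4]=[O:3])=[O:8].Fc1ccc([CH:2]=[O:10])cc1>>Fc1ccc([C@H:2]2[O:8][C:1](C(F)(F)F)=[CH:6][C:4](=[O:3])[O:10]2)cc1`. As drawn, from left to right, this step is a [4+2] cycloaddition of an alpha-oxoketene with a carbonyl compound to a 1,3-dioxin-4-one. The ketene is `FC(F)(F)[C:1]([CH:6]=[C:4]=[O:3])=[O:8]`: O3, C4 and C6 form its cumulated unit, C6 carries one hydrogen, and C6 is joined to C1, a ketone carbon that bears O8 and the trifluoromethyl group. The carbonyl compound is `Fc1ccc([CH:2]=[O:10])cc1`, para-fluorobenzaldehyde: its formyl carbon C2 bears one hydrogen, the fluorinated benzene ring and O10. Two bonds form, O8-C2 and C4-O10, and none breaks outright; every other change is one of bond order. O8, the ketone oxygen, binds the aldehyde carbon C2, while O10, the aldehyde oxygen, binds the ketene carbon C4 that carries O3. The chain O8, C1, C6, C4 thus meets the aldehyde carbonyl with both of its ends. Along that chain, O8-C1 drops to a single bond, C1-C6 rises to a double bond and C6-C4 drops to a single bond. In the aldehyde, C2-O10 drops to a single bond. New in the product is a six-membered ring of C2, O8, C1, C6, C4 and O10. C2 now bears two ring oxygens, its hydrogen and the para-fluorophenyl group, and it is a stereocentre, drawn as one enantiomer. C1 bears the trifluoromethyl group and O8 as a ring oxygen, and C4 is a carbonyl carbon with O3 outside the ring and O10 within it. Geometries from B3LYP-D3(BJ)/def2-SVP; on them electronic energies in the gas phase, barriers from the complex of the two partners. The two molecules first bind to a complex that lies 3.4 kcal/mol below them at B3LYP/def2-SVP; from the separated molecules the saddle point stands at 1.3 kcal/mol: the barriers here count from the complex, where the climb starts. The depth of the complex is no sharp number here: in a double-zeta basis close partners borrow each other's basis functions, and that lowers both the complex and the transition state by a few kcal/mol against the separated molecules. This step's barrier reads 4.7 kcal/mol at B3LYP/def2-SVP and 5.0 kcal/mol at B3LYP-D3(BJ)/def2-SVP, a move by +0.3 kcal/mol. The 248 steps of its class computed alike show -0.7 kcal/mol in the median for that change, eight of ten between -1.7 kcal/mol and +1.4 kcal/mol: this step lies inside that span. What to allow for on a next step of this class computed alike: 2.1 kcal/mol around the barrier at B3LYP/def2-SVP with the class's median added, as in eight of ten or more of these steps. This step's own sum, 4.0 kcal/mol, misses its barrier at B3LYP-D3(BJ)/def2-SVP by 1.0 kcal/mol: within the allowance; taken as it is, the barrier at B3LYP/def2-SVP misses that at B3LYP-D3(BJ)/def2-SVP by 0.3 kcal/mol; this step is itself among the 248 steps counted.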